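The nitrile oxide `FC(F)(F)[C:8]#[N+:2][O-:5]` carries a trifluoromethyl group on its carbon C8. The chain of C8, N2 and O5 has C8 and O5 at its ends, and each of these two atoms can bond to one alkene carbon. The alkene `C[C:7](C)=[CH:9]c1ccoc1` has its double bond between C7 and C9. C7 bears two methyl groups, while C9 bears one hydrogen and a furan ring. Either end of the chain can meet either end of the alkene, so two orientations are open.

One orientation is drawn as `FC(F)(F)[C:8]#[N+:2][O-:5].C[C:7](C)=[CH:9]c1ccoc1>>C[C:7]1(C)[C:8](C(F)(F)F)=[N:2][O:5][C@H:9]1c1ccoc1`. Here C8-C7 forms and O5-C9 forms, and the product `CC1(C)C(C(F)(F)F)=NO[C@H]1c1ccoc1` has the two methyl groups on the ring carbon beside the carbon that bears the trifluoromethyl group. This is the methyl-bearing carbon at carbon path. The other orientation is drawn as `FC(F)(F)[C:8]#[N+:2][O-:5].C[C:7](C)=[CH:9]c1ccoc1>>C[C:7]1(C)[O:5][N:2]=[C:8](C(F)(F)F)[C@@H:9]1c1ccoc1`. Here C8-C9 forms and O5-C7 forms, and the product `C[C:7]1(C)[O:5][N:2]=[C:8](C(F)(F)F)[C@@H:9]1c1ccoc1` has the two methyl groups on the ring carbon bonded to O5, with the furan ring on the carbon beside the one that bears the trifluoromethyl group. This is the methyl-bearing carbon at oxygen path. In each product C7-C9 drops to a single bond, C8-N2 drops from a triple to a double bond, and a ring of five atoms holds C7, C8, N2, O5 and C9.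

The forecaster reasoned that the electronic preference between the two orientations would not be sharp. The forecaster argued that the two methyl groups on C7 would sit right next to the trifluoromethyl group if C8 bonded to C7. It reasoned that O5 would be small enough to cost little at C7 and that C8 would reach C9 with less encumbrance. The forecaster thought that C7 would carry some cationic character when bonding to oxygen and that its two methyl groups would stabilise this charge better than the single furan ring on C9 could. The forecaster judged that both effects would point the same way. The forecaster expected that the methyl-bearing carbon at oxygen path would have the lower barrier and guessed a size for the gap.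

Energies are given in electronic energy at ωB97M-V/def2-TZVP//B3LYP-D3(BJ)/def2-SVP in the gas phase and a barrier is counted from the separated molecules, unless something else is named. The blind forecast that the methyl-bearing carbon at oxygen path would have the lower barrier holds: the barrier in electronic energy above the separated molecules at ωB97M-V/def2-TZVP//B3LYP-D3(BJ)/def2-SVP in the gas phase on the methyl-bearing carbon at oxygen path, 11.6 kcal/mol, is lower than that on the methyl-bearing carbon at carbon path, 13.4 kcal/mol. As for the size of the difference, the blind forecast of 3.5 kcal/mol for the gap by which the methyl-bearing carbon at oxygen path would lie below the other, both barriers taken in electronic energy above the separated molecules at ωB97M-V/def2-TZVP//B3LYP-D3(BJ)/def2-SVP in the gas phase, came out 1.7 kcal/mol too large, which counts as a hit.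

The two saddle points can now be read bond by bond, and each has the reacting atoms in a ring of five atoms. The optimised structure shows lengths of 2.20 Å for C8-C7 and 2.53 Å for O5-C9 at the transition state of the methyl-bearing carbon at carbon path. The rival structure has lengths of 2.21 Å for C8-C9 and 2.45 Å for O5-C7 at the transition state of the methyl-bearing carbon at oxygen path.

With barriers and geometries in hand, the two paths can be weighed. The methyl-bearing carbon at oxygen path is favoured over the methyl-bearing carbon at carbon path, of the paths computed. In the calculation, the barrier in electronic energy above the separated molecules at ωB97M-V/def2-TZVP//B3LYP-D3(BJ)/def2-SVP in the gas phase of the methyl-bearing carbon at oxygen path lies 1.8 kcal/mol below that of the methyl-bearing carbon at carbon path.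

What distinguishes the two saddle points is the next question. The bond orders are of Wiberg's kind, in the IAO basis, at B3LYP-D3(BJ)/def2-SVP. Turning to progress at the saddle points, the mean share of their change in bond order that the two forming bonds have made at the transition state of the methyl-bearing carbon at carbon path, 25%, and that at the transition state of the methyl-bearing carbon at oxygen path, 25%, are about the same. The transition state is early in both paths. The balance between the two new bonds at each saddle point is a separate matter: the synchronicity at the transition state of the methyl-bearing carbon at carbon path, 0.73, is smaller than that at the transition state of the methyl-bearing carbon at oxygen path, 0.81.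

The two products differ in where the groups stand on the ring. For the overall change, the reaction energy in electronic energy between the separate, relaxed molecules of the two sides at ωB97M-V/def2-TZVP//B3LYP-D3(BJ)/def2-SVP in the gas phase on the methyl-bearing carbon at carbon path, -55.2 kcal/mol, is higher than that on the methyl-bearing carbon at oxygen path, -58.4 kcal/mol. One further comparison concerns the method used for the geometries: the barrier in electronic energy above the separated molecules at B3LYP-D3(BJ)/def2-SVP in the gas phase on the methyl-bearing carbon at carbon path, 6.8 kcal/mol, and that on the methyl-bearing carbon at oxygen path, 6.2 kcal/mol, are about the same.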